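As a synthetic chemist I start where I start with any scheme, with the drawing. The forecaster had the same thing: the two structures, the list of bonds that change, the level and the medium. It had no energy, no distance and no charge from the calculation. The reaction as drawn is `C=[CH:2]C.N=[C:1]=[O:3]>>[H]/N=[CH:1]\[O:3][C:2](=C)C`. Partner A is `C=[CH:2]C`, which bears C2 and H2, and partner B is `N=[C:1]=[O:3]`, which bears C1 and O3.

Reading the drawing atom by atom is easy enough. H2 starts on C2 and ends on C1. O3 starts on C1, stays there, and picks up C2 as a second neighbour. C2-H2 breaks, C1-H2 forms and C2-O3 forms. C1-O3 drops to a single bond. C2 keeps its methyl group and its methylene end throughout, and the nitrogen stays on C1. The reacting atoms C1, O3, C2 and H2 make up a ring of four atoms at the transition state.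

From this the forecaster judged the four-centred arrangement to be costly. It reasoned that a carbon-hydrogen bond on a doubly bonded carbon was among the strongest single bonds in a hydrocarbon. The forecaster argued that the oxygen would close on C2 with poor overlap. The methyl group and the nitrogen lone pair were expected to give some help, but neither was expected to remove that geometric penalty. The forecaster inferred a figure for the barrier from that penalty.

For the shape of the transition state, the forecaster looked at the bonds traded. It judged the overall trade to be about even or mildly favourable. The forecaster concluded that the transition state should be central. The forecaster pictured C2-H2 stretched but unbroken at that point. The forecaster guessed a length for that bond and another for the closing C2-O3 contact.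

Here the calculation takes over, and what follows is electronic energy at B3LYP-D3(BJ)/def2-SVP in the gas phase wherever nothing else is named, with each barrier counted from the complex of the two partners. The path runs in one stage.

The climb comes out as a barrier in electronic energy above the complex of the two partners at M06-2X/def2-TZVP//B3LYP-D3(BJ)/def2-SVP in the gas phase that comes to 98.7 kcal/mol. A second treatment of the same structures has a barrier in electronic energy above the complex of the two partners at ωB97M-V/def2-TZVP//B3LYP-D3(BJ)/def2-SVP in the gas phase that comes to 97.0 kcal/mol. The third treatment, the one that supplied those structures, has a barrier in electronic energy above the complex of the two partners at B3LYP-D3(BJ)/def2-SVP in the gas phase that comes to 95.8 kcal/mol. The blind forecast of 58.0 kcal/mol for the barrier in electronic energy above the complex of the two partners at B3LYP-D3(BJ)/def2-SVP in the gas phase lies 37.8 kcal/mol under the calculated value.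

Next comes a reaction energy in electronic energy between the minima at the two ends of the path at B3LYP-D3(BJ)/def2-SVP in the gas phase that comes to 11.0 kcal/mol. At this level the reaction is uphill, and so less favourable than the about even or mildly favourable trade that the forecaster expected. Each partner also has to be bent out of its resting shape to reach the saddle point, and that bill is split between the two. The electronic distortion energy of partner A at B3LYP-D3(BJ)/def2-SVP in the gas phase, 44.1 kcal/mol, is larger than that of partner B, 41.1 kcal/mol.

Now the bonds themselves, beginning with the one that has to break. The optimised structure has C2-H2 at 1.10 Å at the reactant end of the path and C2-H2 at 1.49 Å at the transition state. The forecast of 1.38 Å for C2-H2 is 0.11 Å shorter than the calculated value.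

The hydrogen's new partner shows C1-H2 at 1.24 Å and C1-H2 at 1.10 Å at the product end of the path. On the oxygen side the closing bond comes with C2-O3 at 1.38 Å and C2-O3 at 1.99 Å at the transition state. The forecast of 1.90 Å for C2-O3 is 0.09 Å shorter than the calculated value and counts as a hit.

The electrons come next, and the bond orders are of Wiberg's kind, in the IAO basis and the charges are IAO charges. The saddle point has C2-H2 with a bond order of 0.28 at the transition state, C1-H2 with a bond order of 0.55 and C2-O3 with a bond order of 0.30. The link between carbon and oxygen in partner B still shows C1-O3 with a bond order of 1.32.

Charge passes between the molecules too: partner A has given up 0.40 e of charge at the transition state, and partner B has taken up 0.40 e of charge at the transition state. Atom by atom, the carbon that gives up its hydrogen shows C2 with a charge of -0.10 e at the reactant end of the path and C2 with a charge of 0.21 e at the transition state. The oxygen shows O3 with a charge of -0.36 e at the reactant end of the path and O3 with a charge of -0.49 e at the transition state. The carbon that receives the hydrogen shows C1 with a charge of 0.50 e at the reactant end of the path and C1 with a charge of 0.35 e at the transition state.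

The last question is how far along the path this structure stands. C2-H2 has made 70% of its change in bond order, while C1-H2 has made 61% of its change in bond order. C2-O3 has made 30% of its change in bond order. On average the three forming and breaking bonds stand at 53% of their change in bond order, with a synchronicity of 0.78 at the transition state. The blind forecast that the transition state would be central holds: this is a central transition state.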